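What does it cost to join the carbon and sulfur ends of one small molecule to the two atoms of a carbon-nitrogen double bond? The step as drawn is `[CH:2]#[N+:6][S-:8].N#CC/[N:5]=[CH:9]/c1ccccc1>>N#CC[N:5]1[S:8][N:6]=[CH:2][C@@H:9]1c1ccccc1`. As drawn, from left to right, this step is a 1,3-dipolar cycloaddition of a nitrile sulfide to an imine. This way round is computed here as a rival to the other one; whether partners of these two kinds take it in an experiment is not said here. Partner A is `[CH:2]#[N+:6][S-:8]`, which bears C2, N6 and S8, and partner B is `N#CC/[N:5]=[CH:9]/c1ccccc1`, which bears N5 and C9. In partner A, C2 bears a hydrogen and is triple-bonded to N6; the drawing places a formal positive charge on N6 and a formal negative charge on S8. In partner B, N5 bears a cyanomethyl group, C9 bears a phenyl group and a hydrogen, and a double bond joins the two atoms. The product holds a five-membered ring. Two bonds form, C2-C9 and S8-N5. As drawn, C9-N5 drops to a single bond and the triple bond C2-N6 becomes a double bond. How long are the new bonds at the saddle point, how much of each has formed, and what does each partner pay to reach it?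

The charges are IAO charges and the bond orders are of Wiberg's kind, in the IAO basis, at B3LYP-D3(BJ)/def2-SVP. The optimised saddle point has 2.05 Å for C2-C9 and 2.52 Å for S8-N5 at the transition state. The path ends with C2-C9 measuring 1.54 Å at the product end of the path and S8-N5 measuring 1.77 Å. Bond orders give the second measure of the new links: the bond order of C2-C9 at the transition state, 0.40, is larger than that of S8-N5, 0.31. In terms of progress, C2-C9 stands at 42% of its change in bond order at the transition state, and S8-N5 stands at 34% of its change in bond order. The multiple bonds of the two partners show a C2-N6 bond order of 2.12 and a C9-N5 bond order of 1.50. On average the two forming bonds stand at 38% of their change in bond order, and this is an early transition state. The path has a single stage.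

What happens to the charge at the sulfur-nitrogen contact? S8 carries -0.08 e on S8 at the reactant end of the path, then 0.16 e on S8 at the transition state. N5 carries -0.26 e on N5 at the reactant end of the path, then -0.30 e on N5 at the transition state. Which motion carries the system across the saddle point? The structure has a single imaginary frequency of 470i cm-1, and of the stretching of the two forming bonds in the imaginary mode, C2-C9 makes up 88%.

How high is the saddle point? What follows is electronic energy at ωB97M-V/def2-TZVP on geometries from B3LYP-D3(BJ)/def2-SVP in the gas phase wherever nothing else is named, with each barrier counted from the complex of the two partners. The calculation gives a 19.6 kcal/mol barrier in electronic energy above the complex of the two partners at ωB97M-V/def2-TZVP//B3LYP-D3(BJ)/def2-SVP in the gas phase. What does it cost, in electronic energy, to bend each partner into shape, and what comes back from their contact? The 21.3 kcal/mol of electronic energy to distort partner A, the 9.4 kcal/mol of electronic energy to distort partner B and the electronic interaction energy of -21.3 kcal/mol between them add up to the barrier of 9.4 kcal/mol in electronic energy above the separated molecules at B3LYP-D3(BJ)/def2-SVP in the gas phase. Where does the step end? The ring closure comes with a reaction energy in electronic energy between the minima at the two ends of the path at ωB97M-V/def2-TZVP//B3LYP-D3(BJ)/def2-SVP in the gas phase that comes to -27.9 kcal/mol.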